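`C/[N:5]=[N+:3](\C)[N-:6]C(=O)C(F)(F)F.C[CH:4]=[CH2:8]`

The reactant `C/[N:5]=[N+:3](\C)[N-:6]C(=O)C(F)(F)F` has three nitrogens in a row. N5 bears a methyl group, N3 bears a methyl group and the formal positive charge, and N6 bears the trifluoroacetyl group and the formal negative charge. Its partner is an alkene with a methylene end, C8, and a substituted end, C4: `C=CC` in the methyl member, `C=C[Se]C` in the methylseleno member. For the methyl member the reaction as drawn is `C/[N:5]=[N+:3](\C)[N-:6]C(=O)C(F)(F)F.C[CH:4]=[CH2:8]>>C[N:5]1[N:3](C)[N:6](C(=O)C(F)(F)F)[C@@H:4](C)[CH2:8]1`. N5-C8 and N6-C4 are the two new bonds, and they close a ring of five atoms.

Where does the one change sit? The group on C4 is the sole difference between the two reactions. C4 is itself a reacting atom: it gains a bond to N6, the nitrogen that bears the trifluoroacetyl group.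

What should that change do to the barrier? The forecaster reasoned that the trifluoroacetyl group would lower the empty orbital of the three-nitrogen reactant. The filled orbital of the alkene should then interact with that empty orbital in the transition state. The forecaster thought that the methyl group on C4 would be a weak donor and would raise the filled orbital slightly. The selenium lone pair should conjugate directly with the alkene and raise the filled orbital much further. It should also delocalize the positive charge that would develop at C4. The forecaster concluded that the methylseleno member would have a noticeably lower barrier than the methyl member.

Energies are given in electronic energy at ωB97M-V/def2-TZVP//B3LYP-D3(BJ)/def2-SVP in the gas phase, unless something else is named, and a barrier is counted from the separated molecules. The direction: the blind forecast that the methylseleno member would have the lower barrier holds: the barrier in electronic energy above the separated molecules at ωB97M-V/def2-TZVP//B3LYP-D3(BJ)/def2-SVP in the gas phase for the methylseleno member, 9.6 kcal/mol, is lower than that for the methyl member, 12.1 kcal/mol. On the size of the gap, the blind forecast of 3.0 kcal/mol for the gap by which the methylseleno member would lie below the other, both barriers taken in electronic energy above the separated molecules at ωB97M-V/def2-TZVP//B3LYP-D3(BJ)/def2-SVP in the gas phase, came out 0.5 kcal/mol too large, which counts as a hit. In the calculation, the barrier in electronic energy above the separated molecules at ωB97M-V/def2-TZVP//B3LYP-D3(BJ)/def2-SVP in the gas phase of the methylseleno member lies 2.5 kcal/mol below that of the methyl member.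

What do the two transition states look like? Bond changes need a measure here: bond orders are Wiberg bond orders in the IAO basis, at B3LYP-D3(BJ)/def2-SVP. Their place on the path comes next: the transition state is early in both members.

The bond at the carbon that carries the varied group is N6-C4, and the question is how far it has come. The two members are about the same in the mean share of their change in bond order that the two forming bonds have made and the share of its change in bond order that N6-C4 has made, all at the transition state.

The bond at the methylene end is N5-C8. The share of its change in bond order that N5-C8 has made at the transition state of the methylseleno member, 46%, is larger than that at the transition state of the methyl member, 40%.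

How evenly do the two new bonds grow in each member? The synchronicity at the transition state of the methyl member, 0.92, is larger than that at the transition state of the methylseleno member, 0.82.

Where does the step end once the ring is closed? The reaction energy in electronic energy between the separate, relaxed molecules of the two sides at ωB97M-V/def2-TZVP//B3LYP-D3(BJ)/def2-SVP in the gas phase for the methyl member, -50.6 kcal/mol, is lower than that for the methylseleno member, -49.4 kcal/mol.

One comparison remains for the two barriers: the barrier in electronic energy above the separated molecules at B3LYP-D3(BJ)/def2-SVP in the gas phase for the methyl member, 5.0 kcal/mol, is higher than that for the methylseleno member, 2.2 kcal/mol.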